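We begin with the bonds that have to be made and broken, and we write the step on the board: `COC(=O)OC[CH2:2][C:4](=O)[N:6]=[N+:8]=[N-:1]>>COC(=O)OC[CH2:2][N:6]=[C:4]=O.[N:8]#[N:1]`. C2-N6 forms, and C2-C4 and N6-N8 break. C4-N6 rises to a double bond, and N8-N1 rises to a triple bond. Reading the drawing, C2 is the methylene carbon that carries the rest of the chain with the carbonate group, and it moves from C4 to N6 in the same step. The oxygen on C4 stays in place. N8 and N1 leave as a molecule of their own, `N#N`. The other product, `COC(=O)OC[CH2:2][N:6]=[C:4]=O`, keeps the carbonate group and now has an isocyanate group on C2.

The step drawn here, read from left to right, is a Curtius rearrangement.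

We have one saddle point for this step, and the calculation locates it, with the minima on both sides, at B3LYP-D3(BJ)/def2-SVP in the gas phase. Every other level we look at is a single point on those geometries. How high is the saddle point where the geometry was found? What number stands beside it at each of the other levels?

Before we write any energy, we fix the convention: energies are given in electronic energy at B3LYP-D3(BJ)/def2-SVP in the gas phase, unless something else is named, and a barrier is counted from the reactant at its lowest located minimum. The step has a barrier of 37.3 kcal/mol in electronic energy above the reactant at its lowest located minimum at B3LYP-D3(BJ)/def2-SVP in the gas phase. With the dispersion term left off, the calculation gives a barrier of 36.5 kcal/mol in electronic energy above the reactant at its lowest located minimum at B3LYP/def2-SVP//B3LYP-D3(BJ)/def2-SVP in the gas phase. Next on the board we write a barrier of 42.5 kcal/mol in electronic energy above the reactant at its lowest located minimum at PBE0-D3(BJ)/def2-SVP//B3LYP-D3(BJ)/def2-SVP in the gas phase. Beside it goes a barrier of 36.9 kcal/mol in electronic energy above the reactant at its lowest located minimum at PBE0-D3(BJ)/def2-TZVP//B3LYP-D3(BJ)/def2-SVP in the gas phase. The row ends with a barrier of 31.6 kcal/mol in electronic energy above the reactant at its lowest located minimum at M06-2X/6-311+G(d,p)//B3LYP-D3(BJ)/def2-SVP in the gas phase.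

Now the two sides of the arrow. We start a new row with a -43.3 kcal/mol reaction energy in electronic energy between the separate, relaxed molecules of the two sides at B3LYP-D3(BJ)/def2-SVP in the gas phase. Under the dispersion-free heading we put a -47.1 kcal/mol reaction energy in electronic energy between the separate, relaxed molecules of the two sides at B3LYP/def2-SVP//B3LYP-D3(BJ)/def2-SVP in the gas phase. The next entry is a -39.3 kcal/mol reaction energy in electronic energy between the separate, relaxed molecules of the two sides at PBE0-D3(BJ)/def2-SVP//B3LYP-D3(BJ)/def2-SVP in the gas phase. Beside it we have a -43.3 kcal/mol reaction energy in electronic energy between the separate, relaxed molecules of the two sides at PBE0-D3(BJ)/def2-TZVP//B3LYP-D3(BJ)/def2-SVP in the gas phase. This row closes with a -52.6 kcal/mol reaction energy in electronic energy between the separate, relaxed molecules of the two sides at M06-2X/6-311+G(d,p)//B3LYP-D3(BJ)/def2-SVP in the gas phase.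

Back to the saddle point, where we set each barrier against the one at the level of the geometry. We take the dispersion term by itself to start: at B3LYP-D3(BJ)/def2-SVP, in electronic energy, the D3(BJ) dispersion term moves the barrier, counted from the reactant at its lowest located minimum, by 0.7 kcal/mol, which counts as about the same. Along the row, going from B3LYP-D3(BJ)/def2-SVP to PBE0-D3(BJ)/def2-SVP//B3LYP-D3(BJ)/def2-SVP, in electronic energy in the gas phase, raises the barrier, counted from the reactant at its lowest located minimum, by 5.2 kcal/mol. At the next entry, going from B3LYP-D3(BJ)/def2-SVP to PBE0-D3(BJ)/def2-TZVP//B3LYP-D3(BJ)/def2-SVP, in electronic energy in the gas phase, moves the barrier, counted from the reactant at its lowest located minimum, by 0.3 kcal/mol, which counts as about the same. And at the end of the row, going from B3LYP-D3(BJ)/def2-SVP to M06-2X/6-311+G(d,p)//B3LYP-D3(BJ)/def2-SVP, in electronic energy in the gas phase, lowers the barrier, counted from the reactant at its lowest located minimum, by 5.6 kcal/mol.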